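Student: Going through `CC(C)C[C:2]#[N+:6][C-:5](C)[CH:9]=[CH2:8]>>CC(C)C[C:2]1=[N:6][C:5](C)=[CH:9][CH2:8]1`, what happens to each bond, and how high is the climb?

Tutor: Begin with the bonds to be made and broken. C2-C8 forms, and the drawing shows no bond that breaks. C5-C9 rises to a double bond, C2-N6 drops from a triple to a double bond, and C9-C8 drops to a single bond.

Now look at what sits on those atoms. C2 carries the isobutyl group, C5 carries a methyl group, C9 holds one hydrogen, and C8 is the methylene end of the vinyl group. N6 stands between C2 and C5, so C2-C8 closes a ring. The ring drawn in the product has five members.

The step drawn here, read from left to right, is a 1,5-electrocyclisation of a C-vinyl nitrile ylide.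

That leaves some open questions. How far apart are C2 and C8 at the transition state? Does either of these two atoms change its charge on the way there? And where does the step end?

Take the distance. The optimised structure has C2-C8 at 2.45 Å at the transition state, against C2-C8 at 1.51 Å at the product end of the path.

The bond orders are of Wiberg's kind, in the IAO basis and the charges are IAO charges, at B3LYP-D3(BJ)/def2-SVP. The new bond shows a C2-C8 bond order of 0.32 at the transition state, and C2-C8 has covered 25% of the way to its product bond order. Around the ring, the same structure has a C5-C9 bond order of 1.33, a C9-C8 bond order of 1.58 and a C5-N6 bond order of 1.35.

Where does that put the transition state between reactant and product? The saddle point is early, and along the path the bonds change in one stage.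

Next, the two ends of the new bond. The calculation places -0.04 e on C2 at the reactant end of the path and 0.05 e on C2 at the transition state. Beside these stand -0.31 e on C8 at the reactant end of the path and -0.33 e on C8 at the transition state.

Now the energy. Unless the sentence names something else, read every energy as electronic energy at ωB97M-V/def2-TZVP on geometries from B3LYP-D3(BJ)/def2-SVP in the gas phase and every barrier as measured from the reactant at its lowest located minimum. The step has a barrier that comes to 10.4 kcal/mol in electronic energy above the reactant at its lowest located minimum at ωB97M-V/def2-TZVP//B3LYP-D3(BJ)/def2-SVP in the gas phase. The path closes with a reaction energy of -51.6 kcal/mol in electronic energy between the reactant and the product, each at its lowest located minimum at ωB97M-V/def2-TZVP//B3LYP-D3(BJ)/def2-SVP in the gas phase.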